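From `C1C[N+:7]([O-:3])=[CH:9]C1.C/[CH:5]=[CH:8]/C(F)(F)F>>C[C@@H:5]1[O:3][N:7]2CCC[C@@H:9]2[C@H:8]1C(F)(F)F`, the groups: C5 carries a methyl group, C8 carries the trifluoromethyl group, and each keeps one hydrogen. On the other partner, C9 is a ring carbon with one hydrogen and a methylene neighbour, double-bonded to N7. N7 bears the formal positive charge, and O3 on it bears the formal negative charge. That ring has five atoms.

As drawn, from left to right, this step is a 1,3-dipolar cycloaddition of a nitrone to an alkene.

Two bonds form: C9-C8 and O3-C5. C9-N7 drops to a single bond, and C8-C5 drops to a single bond. The new five-membered ring runs through C9, C8, C5, O3 and N7, and it shares C9-N7 with the old ring.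

Before any energy, here is what one would expect from the structures. The forecaster reasoned that the trifluoromethyl group should draw electron density from C8. An alkene like that should give a lower barrier than a plain alkene. Substitution at both alkene carbons should cost something at both forming bonds. For the reaction energy, the forecaster reasoned that trading two pi bonds for two sigma bonds should be a downhill exchange. The new fused ring system and the lost delocalisation in the nitrone should take some of that back. The forecaster assumed that the alkene side would give up little stabilisation.

For what follows, the level is ωB97M-V/def2-TZVP//B3LYP-D3(BJ)/def2-SVP in the gas phase, the energies are given in electronic energy and a barrier is counted from the separated molecules, unless something else is named. The calculation gives a 10.0 kcal/mol barrier in electronic energy above the separated molecules at ωB97M-V/def2-TZVP//B3LYP-D3(BJ)/def2-SVP in the gas phase. As to the height of the climb, the blind forecast of 15.0 kcal/mol for the barrier in electronic energy above the separated molecules at ωB97M-V/def2-TZVP//B3LYP-D3(BJ)/def2-SVP in the gas phase proved 5.0 kcal/mol too high.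

Next comes an 11.6 kcal/mol barrier in electronic energy with zero-point energy above the separated molecules at ωB97M-V/def2-TZVP//B3LYP-D3(BJ)/def2-SVP in the gas phase. After that stands a 10.9 kcal/mol barrier in enthalpy above the separated molecules at ωB97M-V/def2-TZVP//B3LYP-D3(BJ)/def2-SVP in the gas phase. The free-energy count opens with a 25.2 kcal/mol barrier in free energy (harmonic, 1 atm) above the separated molecules at ωB97M-V/def2-TZVP//B3LYP-D3(BJ)/def2-SVP in the gas phase.

The treatment of low modes after Grimme gives each vibration an entropy between that of a harmonic oscillator and that of a free rotor, closer to the rotor the softer the vibration, while zero-point energy and enthalpy stay harmonic. That treatment brings a 25.6 kcal/mol barrier in free energy (low modes after Grimme, 1 atm) above the separated molecules at ωB97M-V/def2-TZVP//B3LYP-D3(BJ)/def2-SVP in the gas phase.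

At the other standard state, the harmonic count stands at a 23.3 kcal/mol barrier in free energy (harmonic, 1 M) above the separated molecules at ωB97M-V/def2-TZVP//B3LYP-D3(BJ)/def2-SVP in the gas phase. The low-mode count at that standard state comes to a 23.7 kcal/mol barrier in free energy (low modes after Grimme, 1 M) above the separated molecules at ωB97M-V/def2-TZVP//B3LYP-D3(BJ)/def2-SVP in the gas phase.

The path ends with a reaction energy of -28.0 kcal/mol in electronic energy between the minima at the two ends of the path at ωB97M-V/def2-TZVP//B3LYP-D3(BJ)/def2-SVP in the gas phase. It also carries a reaction energy of -21.2 kcal/mol in electronic energy between the minima at the two ends of the path at B3LYP-D3(BJ)/def2-SVP in the gas phase. The step also has a reaction energy of -36.1 kcal/mol in electronic energy between the separate, relaxed molecules of the two sides at ωB97M-V/def2-TZVP//B3LYP-D3(BJ)/def2-SVP in the gas phase. The blind forecast of -31.0 kcal/mol for the reaction energy in electronic energy between the separate, relaxed molecules of the two sides at ωB97M-V/def2-TZVP//B3LYP-D3(BJ)/def2-SVP in the gas phase proved 5.1 kcal/mol too high.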